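The azide `COC[N:3]=[N+:2]=[N-:7]` has a methoxymethyl group on N3, at one end of the chain of nitrogens N3, N2 and N7; N7, at the other end, carries no substituent. The alkyne `C[C:4]#[C:8]c1ccoc1` has a methyl group on C4 and a furan ring on C8. With labels on the reacting atoms, the step is `COC[N:3]=[N+:2]=[N-:7].C[C:4]#[C:8]c1ccoc1>>COC[n:3]1[n:2][n:7][c:8](-c2ccoc2)[c:4]1C`.

As drawn, from left to right, this step is a 1,3-dipolar cycloaddition of an azide to an alkyne.

Which atoms are joined? Two new bonds form, N3-C4 and N7-C8. The product `COC[n:3]1[n:2][n:7][c:8](-c2ccoc2)[c:4]1C` holds a five-membered ring of three nitrogens and two carbons, with the methoxymethyl group on N3, the methyl group on the neighbouring C4 and the furan ring on C8.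

The saddle point and the minima on both sides were optimised at B3LYP-D3(BJ)/def2-SVP in gas phase. Every other level enters as a single point on those structures. How high is the barrier at the level of the optimisation? What do the other levels give for this saddle point? How far does each of them stand from the optimisation's own barrier?

From here on, unless the sentence names something else, read every energy as electronic energy at B3LYP-D3(BJ)/def2-SVP in the gas phase and every barrier as measured from the separated molecules. The climb to the saddle point comes out as a barrier of 14.6 kcal/mol at B3LYP-D3(BJ)/def2-SVP in the gas phase, in electronic energy, above the separated molecules.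

What do the other levels give? Changing the basis set alone gives a barrier of 13.6 kcal/mol at B3LYP-D3(BJ)/6-31G(d)//B3LYP-D3(BJ)/def2-SVP in the gas phase, in electronic energy, above the separated molecules. A further single point yields a barrier of 18.3 kcal/mol at PBE0-D3(BJ)/def2-TZVP//B3LYP-D3(BJ)/def2-SVP in the gas phase, in electronic energy, above the separated molecules. The last one in the series comes to a barrier of 20.3 kcal/mol at ωB97M-V/def2-TZVP//B3LYP-D3(BJ)/def2-SVP in the gas phase, in electronic energy, above the separated molecules.

What separates the two ends of the step? The calculation sets the product against the azide and the alkyne with a reaction energy of -73.6 kcal/mol at B3LYP-D3(BJ)/def2-SVP in the gas phase, in electronic energy, between the separate, relaxed molecules of the two sides. The single points on the same minima give a reaction energy of -74.6 kcal/mol at B3LYP-D3(BJ)/6-31G(d)//B3LYP-D3(BJ)/def2-SVP in the gas phase, in electronic energy, between the separate, relaxed molecules of the two sides. Then come a reaction energy of -75.7 kcal/mol at PBE0-D3(BJ)/def2-TZVP//B3LYP-D3(BJ)/def2-SVP in the gas phase, in electronic energy, between the separate, relaxed molecules of the two sides and a reaction energy of -74.0 kcal/mol at ωB97M-V/def2-TZVP//B3LYP-D3(BJ)/def2-SVP in the gas phase, in electronic energy, between the separate, relaxed molecules of the two sides.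

That leaves the distance between the barriers. For the first of the two remaining levels, set against B3LYP-D3(BJ)/def2-SVP, PBE0-D3(BJ)/def2-TZVP//B3LYP-D3(BJ)/def2-SVP raises the barrier, counted from the separated molecules, by 3.7 kcal/mol; both barriers are in electronic energy in the gas phase. For the last level in the series, set against B3LYP-D3(BJ)/def2-SVP, ωB97M-V/def2-TZVP//B3LYP-D3(BJ)/def2-SVP raises the barrier, counted from the separated molecules, by 5.7 kcal/mol; both barriers are in electronic energy in the gas phase.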